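Note to self on this pair: read the drawings before any energy. The diene `COC/[CH:4]=[CH:5]/[CH:1]=[CH2:2]` has a methoxymethyl group on C4, the diene `C1CC1/[CH:4]=[CH:5]/[CH:1]=[CH2:2]` has a cyclopropyl group on that same carbon, and C2 at the other end of each diene is a plain methylene end. The partner in both cases is `C/[CH:7]=[CH:9]/[N+](=O)[O-]`, with a methyl group on C7 and a nitro group on C9.

The whole step, drawn for the first pair: `COC/[CH:4]=[CH:5]/[CH:1]=[CH2:2].C/[CH:7]=[CH:9]/[N+](=O)[O-]>>COC[C@@H:4]1[CH:5]=[CH:1][CH2:2][C@H:7](C)[C@H:9]1[N+](=O)[O-]`. Two bonds form, C2-C7 and C4-C9, and a ring of six atoms closes. C1-C5 rises to a double bond, C2-C1 drops to a single bond, C5-C4 drops to a single bond, and C7-C9 drops to a single bond. The one change therefore sits directly on C4, an atom that gains a bond.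

Open questions. How high is each barrier? How far has the new bond at C4 come in each member, and what about the one at C2? What sits on C9, the carbon that bonds to C4?

Unless the sentence names something else, read every energy as electronic energy at ωB97M-V/def2-TZVP on geometries from B3LYP-D3(BJ)/def2-SVP in the gas phase and every barrier as measured from the separated molecules. Each member's transition state is the exo one; the endo paths are not compared here. On the barrier itself, going from the cyclopropyl member to the methoxymethyl member lowers the barrier in electronic energy above the separated molecules at ωB97M-V/def2-TZVP//B3LYP-D3(BJ)/def2-SVP in the gas phase by 2.2 kcal/mol, from 16.5 kcal/mol to 14.3 kcal/mol.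

Now the two transition states. Charges are IAO charges and bond orders are Wiberg bond orders in the IAO basis, at B3LYP-D3(BJ)/def2-SVP. Start at the carbon that carries the varied group: the share of its change in bond order that C4-C9 has made at the transition state of the cyclopropyl member, 18%, is smaller than that at the transition state of the methoxymethyl member, 24%. Then the new bond at the methylene end: the share of its change in bond order that C2-C7 has made at the transition state of the methoxymethyl member, 43%, is smaller than that at the transition state of the cyclopropyl member, 51%.

Within each member, which of the two new bonds has come further? At the transition state of the methoxymethyl member, C2-C7 is further along than C4-C9, and at the transition state of the cyclopropyl member, C4-C9 is less advanced than C2-C7. And where on the path do these saddle points sit? In the calculation, the transition state is early in both members.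

Charges next. At C9, the carbon bearing the nitro group, the charge on C9 at the transition state of the methoxymethyl member, -0.13 e, is more positive than that at the transition state of the cyclopropyl member, -0.16 e. For the other three carbons that gain a bond, the two members are about the same in the charge on C2, the charge on C4 and the charge on C7, all at the transition state.

Where does the step end? At the product side, the reaction energy in electronic energy between the separate, relaxed molecules of the two sides at ωB97M-V/def2-TZVP//B3LYP-D3(BJ)/def2-SVP in the gas phase for the cyclopropyl member, -48.5 kcal/mol, and that for the methoxymethyl member, -49.0 kcal/mol, are about the same.

Finally the barriers again: the barrier in electronic energy above the separated molecules at B3LYP-D3(BJ)/def2-SVP in the gas phase for the methoxymethyl member, 6.4 kcal/mol, is lower than that for the cyclopropyl member, 7.6 kcal/mol.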